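`C[CH:5]=[O:6].N[N:8]=[O:2]`

Let us draw the ring of four atoms in which everything happens here: C5, O6, N8 and O2. C5 and O6 come from the aldehyde `C[CH:5]=[O:6]`, where they are joined by a double bond, and C5 also carries a methyl group and a hydrogen. N8 and O2 come from the nitroso partner `N[N:8]=[O:2]`, again joined by a double bond, and N8 carries an amino group. In the product `C[CH:5]1[O:2][N:8](N)[O:6]1` the four atoms sit in a four-membered ring.

We read the bond changes straight off the drawings. C5-O2 forms. O6-N8 forms. C5-O6 drops to a single bond, and N8-O2 drops to a single bond as well. Every atom of the ring takes part in two changing bonds, and nothing outside the ring changes as drawn.

Now we write our questions on the board. Where on the path does the transition state lie? How far have the two new bonds come when we get there? Does the path run in one go, or does it pause somewhere? And how high is the climb?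

We need two conventions. For the energies, the level is B3LYP-D3(BJ)/def2-SVP in the gas phase and the energies are given in electronic energy, unless something else is named; a barrier is counted from the complex of the two partners. For the bonds, by bond order is meant the Wiberg bond order in the IAO basis.

On the overall form, the calculation finds that the path runs in one stage. That leaves us one saddle point to locate, and the transition state comes at 53% of the stretch of the path in which the bonds change. By the measure of the bonds themselves, judged by how far the bond changes have come, the transition state is central.

Let us stand close to that place and look at the two contacts across the ring, the carbon end toward O2 and the oxygen end toward N8. In the computed path, 51% into the stretch of the path in which the bonds change, the electronic energy at B3LYP-D3(BJ)/def2-SVP in the gas phase stands at 58.3 kcal/mol above the complex of the two partners; O6-N8 is 2.04 Å long (bond order 0.36), C5-O2 is 1.58 Å long (0.67).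

Which of the two new bonds has come further at the top? Here at the transition state, C5-O2 is further along than O6-N8. We can also ask where each new bond passes the midpoint of its own change. For the carbon end, C5-O2 reaches half of its change at 40% of the stretch of the path in which the bonds change. For the nitrogen end, O6-N8 reaches half of its change at 56% of that stretch.

Next we walk on toward the product side and look at the same two distances again, and at the energy beside them. There, 77% into the stretch of the path in which the bonds change, the electronic energy at B3LYP-D3(BJ)/def2-SVP in the gas phase stands at 55.3 kcal/mol above the complex of the two partners; O6-N8 is 1.80 Å long (bond order 0.62), C5-O2 is 1.45 Å long (0.87).

What remains is the height of the climb. The geometry's own level yields a barrier in electronic energy above the complex of the two partners at B3LYP-D3(BJ)/def2-SVP in the gas phase that comes to 58.3 kcal/mol. With the energy recomputed on the same structures we obtain a barrier in electronic energy above the complex of the two partners at ωB97M-V/def2-TZVP//B3LYP-D3(BJ)/def2-SVP in the gas phase that comes to 56.6 kcal/mol.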